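Which groups sit on the reacting atoms? The reaction as drawn is `COC[C:9](c1ccco1)=[O+:8][BH-:7](C)C>>COC[C@@H:9](c1ccco1)[O:8][B:7](C)C`.

As drawn, from left to right, this step is a hydride shift from boron to carbon in the Lewis adduct of a borane and a carbonyl compound.

What does the reactant carry? C9 bears a methoxymethyl group and a furan ring, attached through the ring carbon next to the ring oxygen, and it has a double bond to O8. O8 carries the formal positive charge and is joined to B7. B7 carries the formal negative charge and bears two methyl groups and H7, which makes four neighbours on boron.

Which bonds change? H7 passes from B7 to C9: B7-H7 breaks and H7-C9 forms. C9-O8 drops to a single bond.

What does the product look like? Neither O8 nor B7 has a formal charge now, and B7 has three neighbours: O8 and the two methyl carbons. C9 has four different partners, namely the former H7, O8, the methoxymethyl group and the furan ring. It is a stereocentre, drawn with one configuration.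

All barriers rest on electronic energies from B3LYP-D3(BJ)/def2-SVP; each barrier stands above the reactant at its lowest located minimum; no structure was relaxed in a solvent model: each such model acts on the gas-phase geometries as they are. For this step the calculation gives a barrier of 12.5 kcal/mol in the gas phase and of 15.3 kcal/mol in a conductor-like polarizable continuum model of acetonitrile: the change of medium shifts the barrier by +2.8 kcal/mol. Across the 257 steps counted in this class, the shifts centre on a median of +2.8 kcal/mol, with eight of ten inside +2.0 kcal/mol to +3.4 kcal/mol; this step belongs to those counted and lies within that span. For a further step that belongs to this class, to get the barrier in the conductor-like model of acetonitrile, add 2.8 kcal/mol to the one in the gas phase, the margin being 0.8 kcal/mol, the farthest that the span runs from its median; the margin is as wide as the shift scatters in the class and says nothing of a model's accuracy. Put to this step, the rule gives 12.5 kcal/mol plus 2.8 kcal/mol, or 15.3 kcal/mol: to the tenth the barrier computed in the conductor-like model of acetonitrile; had nothing been added, 2.8 kcal/mol would lie between the two.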